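How far along its path does the saddle point of this step lie, and where does that place it among the steps of its class?

At the reactant end of the path, before any bond has started to change, the reaction stands as drawn: `C[C@@:3]1(c2ncco2)[CH2:9][C:2](=O)[O:1]1>>C[C:3](c1ncco1)=[CH2:9].O=[C:2]=[O:1]`.

As drawn, from left to right, this step is a loss of carbon dioxide from a beta-lactone ([2+2] cycloreversion to an alkene).

The reactant `C[C@@:3]1(c2ncco2)[CH2:9][C:2](=O)[O:1]1` is one molecule with a four-membered ring. Going round that ring, the members are O1, C2, C9 and C3, and C3 is bonded back to O1. C2 is the carbonyl carbon of the lactone: it carries a doubly bonded oxygen outside the ring, and it is singly bonded to the ring oxygen O1 and to C9. C9 is a methylene carbon: it bears two hydrogens and no other group, and it links C2 to C3. O1 stands between C2 and C3 and bears nothing else. C3 is a stereocentre with four different partners: O1, C9, a methyl group and an oxazole ring. That oxazole ring is a five-membered ring, joined to C3 through the ring carbon that stands between its nitrogen and its oxygen.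

The reacting atoms are therefore the four atoms of the lactone ring, and both substituents other than hydrogen on that ring's carbons sit on C3, beside O1 and C9. Two bonds break in this step: C9-C2 and C3-O1. These two bonds lie opposite each other in the ring and share no atom. C9-C3 rises to a double bond, and O1-C2 rises to a double bond. The ring thereby comes apart into two molecules, and no hydrogen changes its place.

One product is the alkene `[CH2:9]=[C:3](C)c1ncco1`, with C9 as its methylene end and C3 as the inner alkene carbon, which keeps the methyl group and the oxazole ring and is a stereocentre no longer. The other product is carbon dioxide, `O=[C:2]=[O:1]`, with C2 between O1 and the oxygen that was the carbonyl oxygen of the lactone.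

A bond's progress is the share made of its change in Wiberg bond order from end to end of the path; the energies, electronic, in the gas phase, at B3LYP-D3(BJ)/def2-SVP, count from the minimum at the reactant end of the path. This step's barrier is 28.9 kcal/mol and its reaction energy -17.5 kcal/mol. The saddle point in numbers: C9-C2 1.71 Å (bond order 0.66) and C3-O1 2.27 Å (bond order 0.14). On the mean the two breaking bonds have come 57% of their way at the saddle point; the 142 steps of its class computed alike show a median of 59%, eight of ten between 57% and 60%: this step lies at the lower edge of that span. Cut in two at their median reaction energy, -14.7 kcal/mol, these steps part so: the more downhill half has its saddle points at a median of 59%, the other half at 59%: in this class the two halves do not part clearly; this step is of the more downhill half. Taken class by class, 87 classes computed alike: the classes' saddle points lie at a median of 27% in the third with the most downhill median reaction energies (-107.9 kcal/mol to -31.5 kcal/mol), 39% in the middle third, 51% in the third at the uphill end (-9.5 kcal/mol to +39.7 kcal/mol); this step's class, at -14.7 kcal/mol, belongs to the middle third; for related steps textbooks know this direction, the more downhill the earlier the saddle point, as the Hammond postulate. Of every 100 steps of this step's class 0 have the bond in C9-C2's place further along at the saddle point, 98 the one in C3-O1's place, and in 2 the two are level or no call can be made; in this step C3-O1 is the further along. B3LYP-D3(BJ)/def2-SVP puts this step's barrier too low: on the same geometries ωB97M-V/def2-TZVP gives 37.6 kcal/mol.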